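Two structures, one arrow: `Fc1c(F)c(F)c([C:6]2=[CH:7][C@@H:4]([B:1]3OCCO3)[CH:5]=[CH:9]2)c(F)c1F>>Fc1c(F)c(F)c([C:6]2=[CH:9][C@H:5]([B:1]3OCCO3)[CH:4]=[CH:7]2)c(F)c1F`. The forecaster pictured the two ring double bonds sliding by one position each. It thought C4 would become trigonal and C5 would become the new saturated carbon.

I read the drawing for myself before going on. The ring of the reactant has five carbons. On the left, B1 sits on C4, C4 also bears a hydrogen, and C6 carries the pentafluorophenyl group. B1 belongs to a five-membered dioxaborolane ring and has two oxygens attached. On the right, B1 sits on C5. So B1-C4 breaks and B1-C5 forms. C6-C7 drops to a single bond and C5-C9 drops to a single bond. C4-C7 rises to a double bond and C9-C6 rises to a double bond. I commit to that bookkeeping.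

The step drawn here, read from left to right, is a [1,5]-sigmatropic shift of a boryl group around a cyclopentadiene ring.

The two sides of this step are mirror images of one molecule, which a drawing without stereo marks does not show: the step is degenerate.

Now I follow the forecaster's line of thought, one step at a time. The forecaster pictured the empty boron orbital bridging C4 and C5 in a three-centre arrangement. It reasoned that the dioxaborolane oxygens would donate into boron and make it less electrophilic. The forecaster expected a barrier raised by that donation. Next came the position of the saddle point. The forecaster reasoned that a mirror through C6 would relate the two sides. It concluded that the transition state should lie at the midpoint and that boron should bridge C4 and C5 symmetrically. Each boron-carbon distance should stretch beyond a normal single bond in such a bridge.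

That is the whole of the forecast, and I leave it there. I turn to the calculation.

The setting, unless another is named: free energy (harmonic, 1 M), ωB97M-V/def2-TZVP//B3LYP-D3(BJ)/def2-SVP, the gas phase, with a barrier measured from the minimum at the reactant end of the path.

I begin with the two ends of the path. The calculation places a 0.0 kcal/mol reaction energy between the minima at the two ends of the path, in free energy (harmonic, 1 M) at ωB97M-V/def2-TZVP//B3LYP-D3(BJ)/def2-SVP in the gas phase.

How high is the climb between them? The computed path has a barrier that comes to 14.3 kcal/mol above the minimum at the reactant end of the path, in free energy (harmonic, 1 M) at ωB97M-V/def2-TZVP//B3LYP-D3(BJ)/def2-SVP in the gas phase. The blind forecast of 23.0 kcal/mol for the barrier in free energy (harmonic, 1 M) above the minimum at the reactant end of the path at ωB97M-V/def2-TZVP//B3LYP-D3(BJ)/def2-SVP in the gas phase turned out 8.7 kcal/mol too high.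

What does the path look like on the way up? The path runs in one stage.

Now the distances, starting with the bond that breaks. The reactant has a B1-C4 distance of 1.58 Å at the reactant end of the path. The saddle point has a B1-C4 distance of 1.76 Å at the transition state. The forecast of 1.90 Å for B1-C4 turned out 0.14 Å too long, which counts as a hit.

I move on to the bond that forms. The product has a B1-C5 distance of 1.58 Å at the product end of the path. The optimised saddle point has a B1-C5 distance of 1.78 Å at the transition state. The forecast of 1.90 Å for B1-C5 turned out 0.12 Å too long, which counts as a hit.

Side by side, B1-C5 at the transition state, 1.78 Å, and B1-C4, 1.76 Å, are about the same.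

Distances alone leave me wanting the electrons too. Bond orders are Wiberg bond orders in the IAO basis and charges are IAO charges, at B3LYP-D3(BJ)/def2-SVP.

The two boron contacts carry a B1-C5 bond order of 0.49 at the transition state and a B1-C4 bond order of 0.52. Around the ring I read a C4-C7 bond order of 1.30 and a C9-C6 bond order of 1.38. The other pair of ring bonds shows a C5-C9 bond order of 1.32 and a C6-C7 bond order of 1.40.

Now the charges, atom by atom. Boron carries a charge of 0.50 e on B1 at the reactant end of the path and a charge of 0.51 e on B1 at the transition state. The carbon it leaves has a charge of -0.26 e on C4 at the reactant end of the path and a charge of -0.20 e on C4 at the transition state. The carbon it reaches has a charge of -0.14 e on C5 at the reactant end of the path and a charge of -0.20 e on C5 at the transition state.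

One question remains: how far along is the saddle point? B1-C5 has made 53% of its change in bond order. B1-C4 has made 44% of its change in bond order. On average the two forming and breaking bonds stand at 49% of their change in bond order. The calculation also assigns a synchronicity of 0.91 at the transition state. The blind forecast that the transition state would be central holds: the transition state is central.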